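Which bonds change in the step `C/[CH:2]=[C:9](\C)[O:5][B:4](C)C.C[CH:1]=[O:7]>>C[C@H:2]([C:9](C)=[O:5])[C@H:1](C)[O:7][B:4](C)C`, and what does the calculation make of it?

The ring in which the bonds change has six atoms and runs C2, C9, O5, B4, O7, C1 and back to C2. As drawn, from left to right, this step is an aldol addition of a boron enolate to an aldehyde over a ring of six in which boron passes from the enolate's oxygen to the aldehyde's.

The left side holds two molecules. The enolate `C/[CH:2]=[C:9](\C)[O:5][B:4](C)C` carries the double bond between C2 and C9, with O5 on C9 and B4 on O5. The aldehyde `C[CH:1]=[O:7]` carries its double bond between C1 and O7. The right side holds one molecule, `C[C@H:2]([C:9](C)=[O:5])[C@H:1](C)[O:7][B:4](C)C`, a ketone in which C9 and O5 make up the carbonyl group and O7 bears the boron. Two bonds are new on this side: C2-C1 forms and joins the two carbon skeletons, and B4-O7 forms between the boron and the aldehyde's oxygen. One bond is gone: O5-B4 breaks. C9-O5 rises to a double bond, C2-C9 drops to a single bond, and O7-C1 drops to a single bond. A methyl group stands on each of C2, C9 and C1, and two methyl groups stand on B4. C2 and C1 are stereocentres on the right side, each drawn with a set configuration.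

Geometries, harmonic frequencies and energies are all computed at B3LYP-D3(BJ)/def2-SVP in the gas phase; in this class two molecules become one; both reaction energies are taken between the separate, relaxed molecules of the two sides, the reactant side's energy being taken off the product side's. The electronic reaction energy of this step, -30.1 kcal/mol, becomes -26.0 kcal/mol with zero-point energy: the correction amounts to +4.1 kcal/mol. Zero-point energy is what vibrations hold even at absolute zero; one molecule made from two has more vibrations than the two had together. Across all classes, over 22,029 computed steps in which two molecules become one (none larger than 28 non-hydrogen atoms), the median correction is +4.5 kcal/mol, four in five from +3.4 kcal/mol to +5.6 kcal/mol; without a class to go by, the estimate is the electronic reaction energy plus 4.5 kcal/mol, give or take 1.1 kcal/mol. That margin comes from the classes counted, most of them cycloadditions, and holds less often outside them. In this class by itself 54 steps are counted: a median correction of +4.2 kcal/mol, with four in five from +3.5 kcal/mol to +4.8 kcal/mol; this step lies inside that range. Knowing the class sharpens the estimate: add 4.2 kcal/mol to the electronic reaction energy of a further step to reach the one with zero-point energy, margin 0.7 kcal/mol, that range's farthest reach from its median; the two margins come from how far the corrections scatter; the error of the level itself is in neither. On this step the coarser rule gives -25.6 kcal/mol against -26.0 kcal/mol computed: 0.4 kcal/mol apart, inside the coarser rule's margin of 1.1 kcal/mol. The class's rule yields -30.1 kcal/mol plus 4.2 kcal/mol, that is -25.9 kcal/mol, and leaves 0.1 kcal/mol to the computed -26.0 kcal/mol: inside the class's margin of 0.7 kcal/mol; on this step the class's rule is the closer of the two.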